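Start with what is drawn: `CC(=O)c1ccc(/[CH:3]=[CH:5]\[CH2:4][O:6][C:7]#[N:8])cc1>>CC(=O)c1ccc([C@H:3]([CH:5]=[CH2:4])[N:8]=[C:7]=[O:6])cc1`. On the left, C3 carries the benzene ring with its para acetyl group, C5 is its partner across the double bond, and C4 is a methylene end that holds O6. O6 carries the cyano group, made of C7 and N8.

The step drawn here, read from left to right, is a [3,3]-sigmatropic rearrangement of an allylic cyanate or thiocyanate to an isocyanate or isothiocyanate.

Which bonds must change? N8-C3 forms and O6-C4 breaks. C4-C5 rises to a double bond, and C5-C3 drops to a single bond. C7-O6 rises to a double bond, and N8-C7 drops from triple to double. At the transition state, the reacting atoms form a ring of six atoms.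

How high should the climb be? The forecaster reasoned that the small nitrogen end should reach C3 with ease. It expected the aryl ring to support partial cationic and radical character at C3, lowering the barrier somewhat. The para acetyl group should blunt that help slightly.

And where should the step end? The forecaster reasoned that turning the cyanate into the isocyanate should be strongly downhill. It expected the lost conjugation of the C3-C5 double bond with the aryl ring to trim that gain.

Now you can turn to the calculation. Unless something else is named, an energy here is an electronic energy at ωB97M-V/def2-TZVP on geometries from B3LYP-D3(BJ)/def2-SVP in the gas phase, and a barrier is counted from the reactant at its lowest located minimum. The calculation gives a barrier of 19.7 kcal/mol in electronic energy above the reactant at its lowest located minimum at ωB97M-V/def2-TZVP//B3LYP-D3(BJ)/def2-SVP in the gas phase. The blind forecast of 22.0 kcal/mol for the barrier in electronic energy above the reactant at its lowest located minimum at ωB97M-V/def2-TZVP//B3LYP-D3(BJ)/def2-SVP in the gas phase was 2.3 kcal/mol too high.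

So what happens to this one saddle point as you change the kind of energy? The vibrational ground state comes in at the next stage, and you get a barrier of 18.2 kcal/mol in electronic energy with zero-point energy above the reactant at its lowest located minimum at ωB97M-V/def2-TZVP//B3LYP-D3(BJ)/def2-SVP in the gas phase. The next stop brings a barrier of 17.9 kcal/mol in enthalpy above the reactant at its lowest located minimum at ωB97M-V/def2-TZVP//B3LYP-D3(BJ)/def2-SVP in the gas phase. Then you arrive at a barrier of 19.2 kcal/mol in free energy (harmonic, 1 atm) above the reactant at its lowest located minimum at ωB97M-V/def2-TZVP//B3LYP-D3(BJ)/def2-SVP in the gas phase.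

What about the soft vibrations? The treatment of low modes after Grimme gives each vibration an entropy between that of a harmonic oscillator and that of a free rotor, closer to the rotor the softer the vibration, while zero-point energy and enthalpy stay harmonic. With that treatment you find a barrier of 18.7 kcal/mol in free energy (low modes after Grimme, 1 atm) above the reactant at its lowest located minimum at ωB97M-V/def2-TZVP//B3LYP-D3(BJ)/def2-SVP in the gas phase.

The standard state comes next. The harmonic treatment now gives a barrier of 19.2 kcal/mol in free energy (harmonic, 1 M) above the reactant at its lowest located minimum at ωB97M-V/def2-TZVP//B3LYP-D3(BJ)/def2-SVP in the gas phase. The Grimme treatment gives a barrier of 18.7 kcal/mol in free energy (low modes after Grimme, 1 M) above the reactant at its lowest located minimum at ωB97M-V/def2-TZVP//B3LYP-D3(BJ)/def2-SVP in the gas phase.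

Where does the step lead? You get a -24.9 kcal/mol reaction energy in electronic energy between the separate, relaxed molecules of the two sides at ωB97M-V/def2-TZVP//B3LYP-D3(BJ)/def2-SVP in the gas phase. The blind forecast of -20.0 kcal/mol for the reaction energy in electronic energy between the separate, relaxed molecules of the two sides at ωB97M-V/def2-TZVP//B3LYP-D3(BJ)/def2-SVP in the gas phase was 4.9 kcal/mol too high. Next comes a -25.3 kcal/mol reaction energy in electronic energy between the minima at the two ends of the path at ωB97M-V/def2-TZVP//B3LYP-D3(BJ)/def2-SVP in the gas phase. The calculation also has a -28.6 kcal/mol reaction energy in electronic energy between the minima at the two ends of the path at B3LYP-D3(BJ)/def2-SVP in the gas phase.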